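I take the frontier orbitals first. Two molecules enter: partner A is `CC[C:2]#[N+:8][N-:1]C`, which bears N1, C2 and N8, and partner B is `CCS(=O)(=O)[C:3]#[N:6]`, which bears C3 and N6. One convention covers everything that comes: energies are given in electronic energy at ωB97M-V/def2-TZVP//B3LYP-D3(BJ)/def2-SVP in the gas phase, unless something else is named, and a barrier is counted from the separated molecules. For the first molecule I write down the HOMO of partner A at -5.7 eV at B3LYP-D3(BJ)/def2-SVP and the LUMO of partner A at -0.2 eV at B3LYP-D3(BJ)/def2-SVP. For the second I write down the HOMO of partner B at -9.1 eV at B3LYP-D3(BJ)/def2-SVP and the LUMO of partner B at -1.2 eV at B3LYP-D3(BJ)/def2-SVP. Which pairing of a filled orbital with an empty one lies closer? The gap from the HOMO of partner B to the LUMO of partner A at B3LYP-D3(BJ)/def2-SVP, 8.9 eV, is larger than the gap from the HOMO of partner A to the LUMO of partner B at B3LYP-D3(BJ)/def2-SVP, 4.5 eV. Which partner really gives electrons, then? I keep that question open and go to the drawing.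

The step as drawn is `CC[C:2]#[N+:8][N-:1]C.CCS(=O)(=O)[C:3]#[N:6]>>CCS(=O)(=O)[c:3]1[n:1](C)[n:8][c:2](CC)[n:6]1`.

The step drawn here, read from left to right, is a 1,3-dipolar cycloaddition of a nitrile imine to a nitrile.

Now I read the atoms. N1 carries a methyl group and C2 carries an ethyl group. N8 stands between them, drawn positive, and N1 is drawn negative. In the other molecule, C3 carries the ethylsulfonyl group and is triply bonded to N6. The two ends of partner A are N1 and C2, and each must find an atom of partner B. The product is a five-membered ring. C2-N6 forms. N1-C3 forms. C2-N8 and N6-C3, both drawn triple, stay in the product as ring bonds. I commit to these two new bonds and move on to the saddle point.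

How long are they there? The optimised structure has 2.56 Å for C2-N6 and 2.12 Å for N1-C3 at the transition state. It also has a single imaginary frequency of 144i cm-1. I need one more definition now: by bond order is meant the Wiberg bond order in the IAO basis, by charge the IAO charge, at B3LYP-D3(BJ)/def2-SVP. How far has each new bond come? I read C2-N6 with a bond order of 0.12 at the transition state and N1-C3 with a bond order of 0.26. On average the two forming bonds stand at 13% of their change in bond order. And the two drawn triple bonds? I read C2-N8 with a bond order of 2.22 and N6-C3 with a bond order of 2.64. Where between reactants and product does this point lie? The saddle point is early.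

Back to my open question: who gives electrons? Partner A has given up 0.23 e of charge at the transition state, and partner B has taken up 0.23 e of charge at the transition state. That settles the direction for me. Next, what does it cost to bend each partner into shape? The electronic distortion energy of partner B at B3LYP-D3(BJ)/def2-SVP in the gas phase, 4.6 kcal/mol, is smaller than that of partner A, 8.4 kcal/mol. What do the bent partners get back from each other? I write down an electronic interaction energy of -22.6 kcal/mol between the two distorted partners at the transition state at B3LYP-D3(BJ)/def2-SVP in the gas phase.

Only now do I ask how high the step is. From the bound pair, the calculation gives a barrier of 3.3 kcal/mol in electronic energy above the complex of the two partners at ωB97M-V/def2-TZVP//B3LYP-D3(BJ)/def2-SVP in the gas phase. The second count is a barrier of -3.5 kcal/mol in electronic energy above the separated molecules at ωB97M-V/def2-TZVP//B3LYP-D3(BJ)/def2-SVP in the gas phase. The separated molecules first bind to a complex that lies 6.8 kcal/mol below them; the saddle point lies above that complex and below the separated molecules: hence the minus sign. Where does the step end? It closes with a -98.1 kcal/mol reaction energy in electronic energy between the separate, relaxed molecules of the two sides at ωB97M-V/def2-TZVP//B3LYP-D3(BJ)/def2-SVP in the gas phase.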